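`C[C@@H:2]1[C:7](=O)[CH:6]=[C:1]1c1cccnc1>>C/[CH:2]=[C:1](\c1cccnc1)[CH:6]=[C:7]=O`

`CC(C)O[C:1]1=[CH:6][C:7](=O)[C@@H:2]1C>>CC(C)O/[C:1]([CH:6]=[C:7]=O)=[CH:2]\C`

Taken from left to right as drawn, the one reaction is an electrocyclic ring opening of a cyclobutenone to a vinylketene and so is the other.

The 3-pyridyl member and the isopropoxy member are built on one and the same skeleton of four carbons, C1, C2, C6 and C7, with a methyl group on C2 and an oxygen on C7. On the left-hand side of each, those four carbons make a four-membered ring, with a ketone at C7, a double bond C6-C1 in the ring, and C2 as the saturated corner. On the right-hand side stands an open chain, C2 to C1 to C6 to C7, ending in the ketene oxygen. C7-C2 breaks, and that is the one connection lost; no new connection forms. C1-C2 rises to a double bond, C7-C6 rises to a double bond and C6-C1 drops to a single bond. The one group that is changed sits on C1. The 3-pyridyl member has a pyridine ring there, joined through one of its ring carbons; the isopropoxy member has an isopropyl group, joined through an oxygen. C1 is an atom whose bonds change, so on both sides the group stands directly on such an atom: on the left on a ring carbon next to C2 and C6, on the right on a chain carbon between C2 and C6.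

What is compared throughout is the electronic reaction energy at B3LYP-D3(BJ)/def2-SVP; either member's reaction energy is a difference between the reactant and the product, each at its lowest located minimum: right-hand side less left-hand side; lower means more negative or less positive, and a lower member is named only where the two differ by more than 1.0 kcal/mol; the four numbers rest on the structures optimised in the gas phase.

In the gas phase the reaction energy of the 3-pyridyl member is 0.2 kcal/mol and that of the isopropoxy member 4.5 kcal/mol; the 3-pyridyl member's reaction energy is the lower of the two, by 4.3 kcal/mol.

The reaction energies in a conductor-like polarizable continuum model of toluene are 1.5 kcal/mol (the 3-pyridyl member) and 6.3 kcal/mol (the isopropoxy member), so that the 3-pyridyl member lies 4.8 kcal/mol lower.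

The difference, the isopropoxy member's reaction energy less the 3-pyridyl member's, is itself a reaction energy: that of a formal exchange, the isopropoxy member's reaction run forwards and the 3-pyridyl member's run backwards.

From the gas phase to the conductor-like model of toluene, +1.3 kcal/mol is the shift of the 3-pyridyl member's reaction energy and +1.8 kcal/mol that of the isopropoxy member's; that takes the difference from +4.3 kcal/mol to +4.8 kcal/mol: a change of 0.5 kcal/mol.

For this class the count runs over 275 pairs, which draw on 256 reactions: a pair's difference changes by a median of 0.3 kcal/mol, against 1.0 kcal/mol for a reaction energy alone, both as sizes; in eight pairs out of ten the change is 0.5 kcal/mol or less; for the 198 pairs that can be ranked in the gas phase, the ranking in the conductor-like model of toluene is the same in 188, reversed in none and too close to call in 10; this pair was itself counted.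

In the case of one more pair from this class, the difference in the conductor-like model of toluene can be put equal to the one in the gas phase, a rule that is off by 0.5 kcal/mol or less eight times out of ten; of the 198 ranked pairs the ranking survives in 188; for a single reaction energy the median shift is 1.0 kcal/mol, two times the difference's 0.3 kcal/mol or more; whether the continuum model is right in itself, these counts do not say.

This pair's own difference changes by 0.5 kcal/mol between the two settings, within the rule's 0.5 kcal/mol; and the 3-pyridyl member keeps the lower reaction energy from the gas phase to the conductor-like model of toluene.

How often such an estimate holds was counted on some computed cases of the class; for further cases it may hold less often.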